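`CS[C:6]([O:7][CH2:3][C:4](C#N)=[CH2:2])=[S:8]`

S8-C2 forms and O7-C3 breaks in the reaction as drawn, `CS[C:6]([O:7][CH2:3][C:4](C#N)=[CH2:2])=[S:8]>>CS[C:6](=[O:7])[S:8][CH2:2][C:4](C#N)=[CH2:3]`. The step drawn here, read from left to right, is a concerted [3,3] rearrangement of an O-allylic thiono compound to the S-allylic thiolo compound.

Reactant, atom by atom. C6 is the central carbon of the thiono group: it carries a double bond to S8, a single bond to O7 and a methylthio group. From O7 the chain runs to the methylene C3, then on to C4, and C4 has a double bond to the terminal methylene C2. C4 also carries a cyano group. So the reacting atoms are S8, C6, O7, C3, C4 and C2, linked as a chain of bonds with S8 and C2 as its two free ends.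

Now the changes, read off the two drawings. S8-C2 forms: the sulfur that was bound to C6 alone picks up the terminal methylene. O7-C3 breaks: the oxygen lets go of the methylene it started on. C6-O7 rises to a double bond, and S8-C6 drops to a single bond. C3-C4 rises to a double bond, and C4-C2 drops to a single bond.

Product, same walk. C6 has a double bond to O7 and single bonds to S8 and to the sulfur of the methylthio group. S8 carries the methylene C2, C2 is joined to C4, and C4 has a double bond to C3, which is now the terminal methylene. Note for later: the product looks like the reactant with oxygen and sulfur traded, but the labels show a different carbon on the heteroatom. C2 and C3 swap roles.

What the reacting atoms bear, as drawn: the cyano group stays on C4, the middle carbon of the three-carbon unit, in reactant and product alike. The methylthio group stays on C6. C2 and C3 each have two hydrogens on both sides of the arrow. O7 and S8 carry no group of their own.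

In the calculation the six reacting atoms form a ring at the saddle point, a chair: they lie roughly as in the chair form of cyclohexane, not as in its boat form.

Energies are electronic, at B3LYP-D3(BJ)/def2-SVP in the gas phase, counted from the minimum at the reactant end of the path; how far a bond has come means the share made of its change in Wiberg bond order between the path's two ends. The step has a barrier of 26.5 kcal/mol and a reaction energy of -11.8 kcal/mol. The saddle point in numbers: S8-C2 2.44 Å (bond order 0.40) and O7-C3 1.84 Å (bond order 0.46). There the two forming and breaking bonds have come 45% of their way on the mean; in its class, 205 steps computed alike, the median is 42% and eight of ten lie between 40% and 44%: this step lies at the upper edge of that span, within a point of its end. Cut in two at their median reaction energy, -11.7 kcal/mol, these steps part so: the more downhill half has its saddle points at a median of 41%, the other half at 43%: 2 points apart, the more downhill half the less far along, but step by step the tie is weak (a correlation of +0.47 between reaction energy and progress; under +0.50): in this class the two halves do not part clearly; this step is of the more downhill half. Its class beside two others computed alike, in the order of their median reaction energies; each gives that median and the median of how far the bonds have come at the saddle points: a 1,3-dipolar cycloaddition of a carbonyl oxide to an alkene, 105 steps: -52.4 kcal/mol, 21%; this step's class, 205 steps: -11.7 kcal/mol, 42%; a loss of carbon dioxide from a 1,3,4-oxathiazol-2-one to a nitrile sulfide, 237 steps: +8.3 kcal/mol, 62%. Over the steps of this step's class the bond in S8-C2's place is the further along at the saddle point in 0 of every 100, the one in O7-C3's place in 77; in 23 the two are level or no call can be made; for this step no call can be made. Eight of ten or more of the steps of this step's class keep within 2 points of its median; allow for as much on a next step of the class.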